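Which bonds have to be made and which broken in `CC[n:4]1[n:2][c:3](-c2ccc(OC)cc2)[o:1][c:6]1=O>>CC[N-:4][N+:2]#[C:3]c1ccc(OC)cc1.O=[C:6]=[O:1]`? As drawn, from left to right, this step is a loss of carbon dioxide from a 1,3,4-oxadiazol-2(3H)-one to a nitrile imine. Two bonds break, C3-O1 and N4-C6, and no new link joins two atoms that stood apart in the reactant.

What surrounds those two bonds in the reactant? The molecule `CC[n:4]1[n:2][c:3](-c2ccc(OC)cc2)[o:1][c:6]1=O` is a five-membered ring. Its ring atoms run N4, N2, C3, O1 and C6, and C6 is bonded back to N4. Drawn with localised bonds, the ring has one double bond, between N2 and C3, and C6 carries a carbonyl oxygen outside the ring. N4 bears an ethyl group. C3 bears a phenyl ring with a methoxy group in the para position.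

What do the two breaks cut the ring into? One fragment is the chain N4, N2, C3 with the groups on its ends. The other is O1 and C6 with the carbonyl oxygen.

What is new in each fragment? In `CC[N-:4][N+:2]#[C:3]c1ccc(OC)cc1`, C3-N2 is drawn as a triple bond, N2 now bears a positive formal charge, and N4 bears a negative one. C3 is now bonded only to N2 and to its phenyl ring. In `O=[C:6]=[O:1]`, C6-O1 rises to a double bond, and O1 is now a terminal oxygen on C6, which bears two double bonds to oxygen.

On geometries from B3LYP-D3(BJ)/def2-SVP throughout: electronic energies in the gas phase, with barriers from the reactant at its lowest located minimum. This step's barrier reads 53.0 kcal/mol at B3LYP-D3(BJ)/def2-SVP and 58.2 kcal/mol at ωB97M-V/def2-TZVP, a move by +5.2 kcal/mol. The class's own record, 92 steps computed alike: a median move of +5.7 kcal/mol, eight of ten from +5.0 kcal/mol to +6.7 kcal/mol: this step lies inside that span. A next step of this class computed alike: its barrier at B3LYP-D3(BJ)/def2-SVP plus the class's median, give or take 1.0 kcal/mol, is what to expect at ωB97M-V/def2-TZVP: it held in eight of ten or more of these steps. If nothing is added, this step's barrier at B3LYP-D3(BJ)/def2-SVP is 5.2 kcal/mol off the one at ωB97M-V/def2-TZVP; with the median added the sum reads 58.7 kcal/mol and misses by 0.5 kcal/mol: within the allowance. None of the 92 steps counted is this step.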